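Start with the bonds that have to be made and broken, and read them by their atom labels off the drawn reaction: `CC(=O)[C:4]#[N+:2][O-:8].COC[C:7]#[CH:5]>>COC[c:7]1[o:8][n:2][c:4](C(C)=O)[cH:5]1`. The step drawn here, read from left to right, is a 1,3-dipolar cycloaddition of a nitrile oxide to an alkyne.

What are the two molecules? The left one, `CC(=O)[C:4]#[N+:2][O-:8]`, holds a chain of three atoms: C4, N2 and O8. C4 is joined to N2 by a triple bond, N2 carries a formal positive charge, and O8, at the end of the chain, carries a formal negative charge. C4 also bears an acetyl group, a carbonyl carbon with a methyl group on it. The right one, `[CH:5]#[C:7]COC`, has a triple bond between C5 and C7. C5 is the terminal carbon and bears one hydrogen. C7 bears a methoxymethyl group: a methylene carbon, then an ether oxygen, then a methyl group.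

Which bonds have to be made? Two bonds form. C4-C5 joins the carbon with the acetyl group to the terminal carbon of the alkyne, and O8-C7 joins the oxygen to the carbon with the methoxymethyl group.

And which have to be broken? In the drawing, none does. C4-N2 and C5-C7 are each drawn as a triple bond on the left and as a ring bond on the right. N2 and O8 stay bonded to each other, and the product shows neither formal charge.

What is new in the product, `COC[c:7]1[cH:5][c:4](C(C)=O)[n:2][o:8]1`? A ring closed by C4-C5 and O8-C7, running through C7, O8, N2, C4 and C5 in that order. On this ring C4 keeps the acetyl group, C5 its hydrogen and C7 the methoxymethyl group.

Counted from the separated molecules; in this class two molecules meet at the saddle point; all at B3LYP-D3(BJ)/def2-SVP in the gas phase, the geometries and harmonic frequencies too. The energy that vibrations keep at absolute zero, the zero-point energy, differs between starting point and saddle point: that difference is added. This reaction's barrier: 4.1 kcal/mol in electronic energy, 4.6 kcal/mol with zero-point energy; the correction is +0.5 kcal/mol. Over 118 counted reactions of the class: a median of +0.6 kcal/mol, +0.3 kcal/mol to +1.0 kcal/mol for four in five. Among these reactions a correction of +0.6 kcal/mol brought the electronic barrier to the one with zero-point energy, within a margin of 0.4 kcal/mol, in at least four cases in five. 4.1 kcal/mol plus 0.6 kcal/mol makes 4.7 kcal/mol; computed: 4.6 kcal/mol; the gap, 0.1 kcal/mol, lies inside the margin.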